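`C[C:3](=O)[O:7]/[CH:4]=[N:2]/Cc1ccccc1`

The bonds that have to be made and broken, N2-C3 and O7-C3, stand in the reaction as drawn: `C[C:3](=O)[O:7]/[CH:4]=[N:2]/Cc1ccccc1>>C[C:3](=O)[N:2](Cc1ccccc1)[CH:4]=[O:7]`. As drawn, from left to right, this step is a Mumm rearrangement. On the left is a molecule in which C3, the carbonyl carbon of an acetyl group, is bonded to O7, and O7 in turn to C4. C4 bears one hydrogen and is double-bonded to N2. Besides C4, N2 has one neighbour, the methylene carbon of a benzyl group, which links it to a phenyl ring. On the right is an imide: N2 has three carbon neighbours, namely C3 of the acetyl group, C4 and that methylene carbon, and each of its three bonds is drawn single. C4 is now a formyl carbon, with its hydrogen and a double bond to O7. N2-C3 forms and O7-C3 breaks, as C3 passes from O7 to N2 with its methyl group and its carbonyl oxygen. C4-O7 rises to a double bond, and C4-N2 drops to a single bond. The two sides are isomers. All energies are electronic energies in the gas phase; the geometries come from B3LYP-D3(BJ)/def2-SVP and stay the same at both levels; by reaction energy is meant the difference between the reactant and the product, each at its lowest located minimum. The reaction energy of this step is -19.7 kcal/mol at B3LYP-D3(BJ)/def2-SVP, -17.5 kcal/mol at B3LYP-D3(BJ)/def2-TZVP: the reaction energy shifts by +2.2 kcal/mol. In this class, with 147 steps counted, shifts run from +1.2 kcal/mol to +2.8 kcal/mol in eight cases of ten, with a median of +2.1 kcal/mol; among those counted, this step lies inside that span. As to a further step of the class, add 2.1 kcal/mol to its reaction energy at B3LYP-D3(BJ)/def2-SVP to estimate the one at B3LYP-D3(BJ)/def2-TZVP, with a margin of 0.9 kcal/mol, as far as that span reaches from the median; such a margin covers the move from one level to the other and says nothing of the error left at the second. This step by the rule: -19.7 kcal/mol plus 2.1 kcal/mol comes to -17.6 kcal/mol; the calculation at B3LYP-D3(BJ)/def2-TZVP has -17.5 kcal/mol, 0.1 kcal/mol away, inside the margin.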